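`C([CH:8]=[CH2:4])Oc1c(C(C)(C)C)cc(C(=O)N2CCc3c(C2)cccc3)c[c:3]1`

The bonds to account for are C8-C3 and C4-C8, in the step `C([CH:8]=[CH2:4])Oc1c(C(C)(C)C)cc(C(=O)N2CCc3c(C2)cccc3)c[c:3]1>>C1Oc2c(C(C)(C)C)cc(C(=O)N3Cc4c(cccc4)CC3)c[c:3]2[C@H:8]1[CH2:4]`. As drawn, the step is an attack of an aryl radical on an allyl group that makes a five-membered ring. C8-C3 is the new bond, joining the ring carbon C3 to the inner alkene carbon C8. C4-C8 falls to a single bond, and no bond breaks as drawn. The unpaired electron is drawn on C3 in the reactant and on the terminal methylene carbon C4 in the product.

Which groups stand near these atoms? The ring neighbours of C3 are a carbon bearing hydrogen and the carbon bearing the ether oxygen, and a methylene group links that oxygen to C8. The tert-butyl group and the amide group sit on other ring carbons, and neither is attached to C3.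

Two questions are open for the geometry: how far apart are C3 and C8 at the transition state, and how far has C4-C8 moved from its length in the reactant? The reactant has C4-C8 at 1.32 Å at the reactant end of the path. The transition state shows C8-C3 at 2.33 Å in the transition structure, with C4-C8 at 1.34 Å at the transition state. The product has a C8-C3 separation of 1.52 Å at the path's end and C4-C8 at 1.48 Å at the end of the path.

How high does the barrier lie, and where does the step lie on balance? For the energies, gas-phase free energy (low modes after Grimme, 298 K, 1 atm) is meant, counted from the starting minimum. OrbMol v2 (a neural network potential) supplied both energies and geometries. The ring closure comes out with a barrier of 2.5 kcal/mol. The step as a whole carries a -35.0 kcal/mol reaction energy, from one end of the path to the other. The path was traced from a single initial conformer. The potential imitates ωB97M-V/def2-TZVPD.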